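Which bonds change in the step `Clc1ccccc1[C:5]1=[CH:10][C:8](=[O:1])[C:7](=[O:9])[O:3]1>>Clc1ccccc1[C:5]([CH:10]=[C:8]=[O:1])=[O:3].[C-:7]#[O+:9]`, and what molecule stands on each side of it?

On the reactant side, C5 carries the ortho-chlorophenyl group and C10 one hydrogen, while C8 holds the carbonyl oxygen O1 and C7 the carbonyl oxygen O9.

The step drawn here, read from left to right, is a loss of carbon monoxide from a furan-2,3-dione to an alpha-oxoketene.

The reactant is a neutral five-membered ring of four carbons and one oxygen. Its one carbon-carbon double bond joins C5 and C10, and O3 links C5 to C7.

Two bonds break, O3-C7 and C7-C8, and no bond forms between atoms that were apart. C7 leaves with O9 as carbon monoxide, which is drawn with a triple bond, a formal negative charge on C7 and a formal positive charge on O9. The ring is open on the other side of the arrow. O3-C5 rises to a double bond. C10-C5 drops to a single bond. C8-C10 rises to a double bond. In the open-chain product, C5 is a ketone carbon, and C10, C8 and O1 make up the ketene unit, with C8 doubly bonded to both C10 and O1.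

Electronic energies in the gas phase are used throughout; a reaction energy is the difference between the separate, relaxed molecules of the two sides; the geometries come from B3LYP-D3(BJ)/def2-SVP and stay the same at both levels.

This step's reaction energy is 19.6 kcal/mol at B3LYP/def2-SVP and 22.6 kcal/mol at B3LYP-D3(BJ)/def2-SVP: a shift of +3.0 kcal/mol.

Within the class, over 350 counted steps, the shift has a median of +3.0 kcal/mol, eight of ten from +2.6 kcal/mol to +3.2 kcal/mol; this step, one of those counted, lies inside that span.

As to a further step of the class, the class's rule gives its reaction energy at B3LYP-D3(BJ)/def2-SVP as the one at B3LYP/def2-SVP plus 3.0 kcal/mol, usually to within 0.4 kcal/mol, that span's farthest reach from its median; the margin is on the shift between the two levels alone, not on how accurate either level is.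

On this step 19.6 kcal/mol plus 3.0 kcal/mol gives 22.6 kcal/mol, which is the value computed at B3LYP-D3(BJ)/def2-SVP to the tenth.

How often such an estimate holds was counted on some computed cases of the class; for further cases it may hold less often.

With the geometries unchanged, a better level, ωB97M-V/def2-TZVP, gives this step a reaction energy of +14.0 kcal/mol.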